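On the nitrile sulfide `O=C([C:6]#[N+:9][S-:3])C(F)(F)F`, a trifluoroacetyl group sits on C6, and on the nitrile `[N:2]#[C:5]c1ccc(OC(F)(F)F)cc1`, a benzene ring with a trifluoromethoxy group in the para position sits on C5; the step as drawn is `O=C(C(F)(F)F)[C:6]#[N+:9][S-:3].FC(F)(F)Oc1ccc([C:5]#[N:2])cc1>>O=C(C(F)(F)F)[c:6]1[n:9][s:3][c:5](-c2ccc(OC(F)(F)F)cc2)[n:2]1`. As drawn, from left to right, this step is a 1,3-dipolar cycloaddition of a nitrile sulfide to a nitrile. The nitrile sulfide is a chain of three atoms: C6, N9 and S3. C6 is triply bonded to N9, and its one further neighbour is the carbonyl carbon of the trifluoroacetyl group; that carbonyl carbon also carries the trifluoromethyl group. N9 bears a formal positive charge and has no substituent beyond C6 and S3. S3 stands at the end of the chain, singly bonded to N9, with a formal negative charge. The nitrile carries no formal charges. Its cyano group holds C5 and N2 in a triple bond: C5 is attached to the benzene ring, and N2 is a terminal nitrogen with no substituent. The trifluoromethoxy group is attached through its oxygen to the ring carbon opposite the one that carries C5. Both ends of the chain react, and each meets a different end of the cyano group: C6 meets N2, and S3 meets C5. Two bonds form in the same step, C6-N2 and S3-C5. C6-N9 and N2-C5, each triple in the reactants, become ring bonds of the product, where a Kekulé drawing gives each as a double bond. The product is a five-membered ring of C6, N9, S3, C5 and N2 with no formal charges. In it, C6 bears N2, N9 and the trifluoroacetyl group; C5 bears S3, N2 and the benzene ring; S3 links N9 to C5. Counted from the separated molecules: electronic energies, gas phase, geometries from B3LYP-D3(BJ)/def2-SVP throughout. From M06-2X/def2-TZVP to ωB97M-V/def2-TZVP this step's barrier goes from 9.3 kcal/mol to 7.5 kcal/mol: by -1.8 kcal/mol. Over 30 steps of the class, computed alike, that change has a median of -1.8 kcal/mol; its middle eight tenths run from -1.9 kcal/mol to -1.0 kcal/mol: this step lies inside that span. What to allow for on a next step of this class computed alike: 0.8 kcal/mol around the barrier at M06-2X/def2-TZVP with the class's median added, as in eight of ten or more of these steps. On this step itself 9.3 kcal/mol with the median added gives 7.5 kcal/mol, 0.0 kcal/mol from the 7.5 kcal/mol at ωB97M-V/def2-TZVP: within that allowance; with nothing added the two barriers lie 1.8 kcal/mol apart; this step is itself among the 30 steps counted.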